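We start with the ring of five atoms in which the bonds change, and we read it off the reaction as drawn: `O=[N+]([O-])c1cccc([C:7]#[N+:6][O-:3])c1.C[C:1]#[C:5]Br>>C[c:1]1[o:3][n:6][c:7](-c2cccc([N+](=O)[O-])c2)[c:5]1Br`. Going round it, we pass C7, N6 and O3 of `O=[N+]([O-])c1cccc([C:7]#[N+:6][O-:3])c1`, then C1 and C5 of `C[C:1]#[C:5]Br`. C1 bears the methyl group, C5 bears the bromine, and C7 bears the nitrophenyl ring. In the drawing, C7-N6 and C5-C1 are triple bonds, and in the product both stand in the ring. Two bonds form: C7-C5 and O3-C1 are the new bonds that close it. The step drawn here, read from left to right, is a 1,3-dipolar cycloaddition of a nitrile oxide to an alkyne.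

Some plain questions now stand on the board. How high is the barrier to this step? And when we quote a value, which kind of energy, which level and which medium do we mean?

What follows is electronic energy at ωB97M-V/def2-TZVP on geometries from B3LYP-D3(BJ)/def2-SVP in the gas phase, with each barrier counted from the separated molecules, wherever nothing else is named. On that footing the calculation finds a 15.1 kcal/mol barrier in electronic energy above the separated molecules at ωB97M-V/def2-TZVP//B3LYP-D3(BJ)/def2-SVP in the gas phase.

Let us walk through the kinds of energy for this one saddle point. With zero-point energy we arrive at a 15.5 kcal/mol barrier in electronic energy with zero-point energy above the separated molecules at ωB97M-V/def2-TZVP//B3LYP-D3(BJ)/def2-SVP in the gas phase. Enthalpy brings us to a 15.3 kcal/mol barrier in enthalpy above the separated molecules at ωB97M-V/def2-TZVP//B3LYP-D3(BJ)/def2-SVP in the gas phase.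

The free energy of activation is the difference in Gibbs energy between the saddle point and the reactants in their standard state. We begin with the harmonic treatment, which comes to a 27.0 kcal/mol barrier in free energy (harmonic, 1 atm) above the separated molecules at ωB97M-V/def2-TZVP//B3LYP-D3(BJ)/def2-SVP in the gas phase. Its counterpart at the other standard state is a 25.1 kcal/mol barrier in free energy (harmonic, 1 M) above the separated molecules at ωB97M-V/def2-TZVP//B3LYP-D3(BJ)/def2-SVP in the gas phase. With the low modes treated after Grimme we reach a 28.1 kcal/mol barrier in free energy (low modes after Grimme, 1 atm) above the separated molecules at ωB97M-V/def2-TZVP//B3LYP-D3(BJ)/def2-SVP in the gas phase. That treatment at the other standard state stands at a 26.2 kcal/mol barrier in free energy (low modes after Grimme, 1 M) above the separated molecules at ωB97M-V/def2-TZVP//B3LYP-D3(BJ)/def2-SVP in the gas phase.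

Now we keep the geometries and change the level of theory. Side by side, the barrier in electronic energy above the separated molecules in the gas phase, always with the saddle point and the minima on both sides as optimised at B3LYP-D3(BJ)/def2-SVP, comes to 11.3 kcal/mol at B3LYP-D3(BJ)/def2-SVP, 13.4 kcal/mol at B3LYP-D3(BJ)/def2-TZVP, 12.3 kcal/mol at PBE0-D3(BJ)/def2-SVP, 14.0 kcal/mol at PBE0-D3(BJ)/def2-TZVP and 15.1 kcal/mol at ωB97M-V/def2-TZVP. We can also read each one against the level of the geometry itself. Staying with one functional and changing the basis set, in electronic energy in the gas phase, the change from B3LYP-D3(BJ)/def2-SVP to B3LYP-D3(BJ)/def2-TZVP//B3LYP-D3(BJ)/def2-SVP raises the barrier, counted from the separated molecules, by 2.1 kcal/mol. Changing the functional alone, in electronic energy in the gas phase, the change from B3LYP-D3(BJ)/def2-SVP to PBE0-D3(BJ)/def2-SVP//B3LYP-D3(BJ)/def2-SVP moves the barrier, counted from the separated molecules, by 1.0 kcal/mol: the two values count as about the same. Changing both, in electronic energy in the gas phase, the change from B3LYP-D3(BJ)/def2-SVP to PBE0-D3(BJ)/def2-TZVP//B3LYP-D3(BJ)/def2-SVP raises the barrier, counted from the separated molecules, by 2.7 kcal/mol.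

Last comes the medium, with two continuum models for each of two solvents. For the polar pair, at B3LYP-D3(BJ)/def2-SVP, in electronic energy, a conductor-like polarizable continuum model of acetonitrile in place of the gas phase raises the barrier, counted from the separated molecules, by 2.2 kcal/mol. Beside it, at B3LYP-D3(BJ)/def2-SVP, in electronic energy, the SMD (solvation model based on density) continuum model of acetonitrile in place of the gas phase raises the barrier, counted from the separated molecules, by 2.3 kcal/mol. Turning to the other solvent, at B3LYP-D3(BJ)/def2-SVP, in electronic energy, a conductor-like polarizable continuum model of toluene in place of the gas phase raises the barrier, counted from the separated molecules, by 1.2 kcal/mol. Its second model completes the set: at B3LYP-D3(BJ)/def2-SVP, in electronic energy, the SMD (solvation model based on density) continuum model of toluene in place of the gas phase raises the barrier, counted from the separated molecules, by 2.0 kcal/mol.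

Where does the step lead? It ends at `Cc1onc(-c2cccc([N+](=O)[O-])c2)c1Br`, with the ring closed. The step shows a reaction energy that comes to -77.0 kcal/mol in electronic energy between the minima at the two ends of the path at B3LYP-D3(BJ)/def2-SVP in the gas phase. The path has a reaction energy that comes to -83.3 kcal/mol in electronic energy between the minima at the two ends of the path at ωB97M-V/def2-TZVP//B3LYP-D3(BJ)/def2-SVP in the gas phase.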